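Let us put the step on the board and look at it as the forecaster did: `c1cc([C:9]([CH:4]=[C:1]=[O:10])=[O:3])ccn1.[CH2:6]=[O:8]>>c1cc([C:9]2=[CH:4][C:1](=[O:10])[O:8][CH2:6][O:3]2)ccn1`. The forecaster thought that C1 would be strongly electrophilic. It reasoned that the carbonyl at C9 and the pyridyl ring on that same carbon should make the central ketene carbon more electrophilic still. The step drawn here, read from left to right, is a [4+2] cycloaddition of an alpha-oxoketene with a carbonyl compound to a 1,3-dioxin-4-one. Partner A is `[O:10]=[C:1]=[CH:4][C:9](=[O:3])c1ccncc1`, which bears C1, O3, C4, C9 and O10, and partner B is `[CH2:6]=[O:8]`, which bears C6 and O8.

Now we read the drawing slowly, atom by atom. Two bonds form, O3-C6 and C1-O8. The product as drawn holds a six-membered ring. Around that ring C9-C4 rises to a double bond, while O3-C9 drops to a single bond. C4-C1 drops to a single bond as well, and so does C6-O8. With the drawing in hand, we go back to the forecaster's thinking.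

The forecaster mistook the lone pair of O8 for the best nucleophile present, though the pyridine nitrogen is a stronger one. It reasoned that the encounter would open with O8 adding to C1 and that O3 would then close onto C6. The forecaster pictured C1-O8 as short at the transition state and O3-C6 as still long. It guessed a distance for each of these two bonds. The forecaster judged that a transition state with one bond so advanced and the other so loosely engaged would sit near the middle of the path. The forecaster reasoned that a reactive ketene and a small partner B should keep the barrier down. It guessed a figure for that barrier as counted from the complex of the two partners.

So we come to the calculation, and to the saddle point itself. The structure we want carries a single imaginary frequency of 149i cm-1. How long are the two new bonds there? The optimised geometry has O3-C6 measuring 2.21 Å at the transition state. The forecast of 2.35 Å for O3-C6 is 0.14 Å longer than the calculated value and counts as a hit. At the other new bond we find C1-O8 measuring 2.17 Å. The forecast of 1.78 Å for C1-O8 is 0.39 Å shorter than the calculated value. Side by side, O3-C6 at the transition state, 2.21 Å, is longer than C1-O8, 2.17 Å. But the two bonds are much closer in length than in the forecaster's picture of one short and one long. For comparison, the ring in the product has O3-C6 measuring 1.42 Å at the product end of the path and C1-O8 measuring 1.38 Å. The motion across the saddle point has its own way of dividing: of the stretching of the two forming bonds in the imaginary mode, O3-C6 makes up 29%.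

We want a yardstick for bonding next. The bond orders are of Wiberg's kind, in the IAO basis and the charges are IAO charges, at B3LYP-D3(BJ)/def2-SVP. The two new bonds come up for inspection: the bond order of O3-C6 at the transition state, 0.16, and that of C1-O8, 0.17, are about the same. Then we look at the bonds already present around the ring, where the calculation has a bond order of 1.17 for C9-C4 at the transition state, a bond order of 1.64 for O3-C9 and a bond order of 1.49 for C4-C1. Back to the two new bonds and the distance each has travelled. O3-C6 has covered 14% of the way to its product bond order, and C1-O8 has covered 16% of the way to its product bond order. On average the two forming bonds stand at 15% of their change in bond order. Alongside that stands a synchronicity of 0.94 at the transition state. The blind forecast that the transition state would be central does not hold: the saddle point is early.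

Now we turn from geometry to energy. Unless something else is named, an energy here is an electronic energy at M06-2X/def2-TZVP on geometries from B3LYP-D3(BJ)/def2-SVP in the gas phase, and a barrier is counted from the complex of the two partners. Distorting the two partners to their geometries at the saddle point has its price, and the electronic distortion energy of partner B at B3LYP-D3(BJ)/def2-SVP in the gas phase, 1.0 kcal/mol, is smaller than that of partner A, 9.8 kcal/mol. Against that price stands an electronic interaction energy of -13.0 kcal/mol between the two distorted partners at the transition state at B3LYP-D3(BJ)/def2-SVP in the gas phase. The step as a whole, from one end of the path to the other, comes with a reaction energy of -32.7 kcal/mol in electronic energy between the minima at the two ends of the path at M06-2X/def2-TZVP//B3LYP-D3(BJ)/def2-SVP in the gas phase. That leaves the height of the climb, which we take across several levels. With the saddle point and the minima on both sides kept as optimised at B3LYP-D3(BJ)/def2-SVP, the barrier in electronic energy above the complex of the two partners in the gas phase comes to 4.4 kcal/mol at B3LYP-D3(BJ)/def2-SVP, 5.3 kcal/mol at B3LYP/6-31G(d), 9.2 kcal/mol at M06-2X/6-311+G(d,p), 7.8 kcal/mol at ωB97M-V/def2-TZVP and 8.9 kcal/mol at M06-2X/def2-TZVP. The blind forecast of 10.0 kcal/mol for the barrier in electronic energy above the complex of the two partners at M06-2X/def2-TZVP//B3LYP-D3(BJ)/def2-SVP in the gas phase lies 1.1 kcal/mol over the calculated value and counts as a hit.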